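I start with what is drawn. The first partner is `C=[C:3]=[C:1](ON)[OH:7]`. C1 carries two oxygen groups: the hydroxyl O7-H7 and an aminooxy group. C3 is the middle carbon of a cumulated chain, doubly bonded to C1 on one side and to a terminal methylene on the other. The second partner is carbon dioxide, `O=[C:6]=[O:2]`, with C6 between two oxygens, one of them O2. The product is `C=[C:3]([C:6](=O)[OH:2])[C:1](ON)=[O:7]`.

Now the bonds. C6-C3 forms. O2-H7 forms. O7-H7 breaks. I trace the reacting atoms round: C3, C1, O7, H7, O2, C6, and from C6 to C3 again. That is a ring of six atoms at the transition state. In the drawing C1-C3 drops to a single bond. C1-O7 rises to a double bond. C6-O2 drops to a single bond. C3 ends up bearing a carboxylic acid group next to the carbonyl at C1, and the methylene keeps its double bond.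

What would one expect from the structures alone? The forecaster reasoned that the two oxygen groups on C1 push electron density toward C3, so that C3 should be a fair nucleophile. It thought carbon dioxide a weak electrophile. The forecaster argued that the hydrogen shift has to go along with the carbon-carbon bond making, so the climb should be a costly one. On the sequence, the forecaster pictured the attack of C3 on C6 coming first. Negative charge would then build on the oxygens of carbon dioxide, and that charge should pull H7 off O7. The forecaster assumed that the hydrogen shift would trail but would not split off an intermediate, so the path should run in one stage. Weighing a costly climb against a strong release of energy, the forecaster guessed a central transition state.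

Now I walk the path. I fix my conventions before anything else: the level is B3LYP-D3(BJ)/def2-SVP in the gas phase and the energies are given in electronic energy, unless something else is named; a barrier is counted from the complex of the two partners. Also, bond orders are Wiberg bond orders in the IAO basis.

I look near the reactant end, at the gap between the two carbons and at where H7 sits. 4% into the stretch of the path in which the bonds change, the electronic energy at B3LYP-D3(BJ)/def2-SVP in the gas phase stands at 4.0 kcal/mol above the complex of the two partners; C6-C3 is 2.47 Å long (bond order 0.09), O2-H7 is 1.82 Å long (0.07), O7-H7 is 0.97 Å long (0.78).

Next question: where is the top? In the calculation the transition state lies at 31% of the stretch of the path in which the bonds change. On that position, the blind forecast that the transition state would be central does not hold: judged by how far the bond changes have come, the transition state is early.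

How high is it? The path's own top comes out as a 5.8 kcal/mol barrier in electronic energy above the complex of the two partners at B3LYP-D3(BJ)/def2-SVP in the gas phase. A single point on the same geometry gives a 10.0 kcal/mol barrier in electronic energy above the complex of the two partners at ωB97M-V/def2-TZVP//B3LYP-D3(BJ)/def2-SVP in the gas phase. For the height, then: the blind forecast of 27.0 kcal/mol for the barrier in electronic energy above the complex of the two partners at B3LYP-D3(BJ)/def2-SVP in the gas phase came out 21.2 kcal/mol too high.

Which bond moves when? I take the three bonds in turn. C6-C3 is half changed at 53% of the stretch of the path in which the bonds change. O2-H7 is half changed at 75% of that stretch, and O7-H7 is half changed at 75% of that stretch. The blind forecast that C6-C3 would change before O7-H7 along the path holds: along the path C6-C3 changes before O7-H7.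

Does the path pause anywhere on the way? The forecast that the path would run in one stage holds: the path has a single stage.

Finally I go to the product end and check the same three distances, with an eye on which oxygen now has H7. 99% into the stretch of the path in which the bonds change, the electronic energy at B3LYP-D3(BJ)/def2-SVP in the gas phase stands at 24.4 kcal/mol below the complex of the two partners; C6-C3 is 1.59 Å long (bond order 0.90), O2-H7 is 1.01 Å long (0.70), O7-H7 is 1.56 Å long (0.15).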